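`FC(F)(F)[C:9]#[N+:6][O-:1].C[C:5](C)=[N:4]C(F)(F)F>>C[C:5]1(C)[O:1][N:6]=[C:9](C(F)(F)F)[N:4]1C(F)(F)F`

`FC(F)(F)[C:9]#[N+:6][O-:1].C[C:5](C)=[N:4]CC#N>>C[C:5]1(C)[O:1][N:6]=[C:9](C(F)(F)F)[N:4]1CC#N`

The pair shown is made of two reactions of a single class: each time, from left to right as drawn, a 1,3-dipolar cycloaddition of a nitrile oxide to an imine.

Same in both reactions: the nitrile oxide on the left-hand side, a chain C9, N6, O1 with a trifluoromethyl group on C9, a positive formal charge on N6 and a negative one on O1. Note to self: that group on C9 stands in both reactions and isn't the one that gives the trifluoromethyl member its name. Its partner on the left-hand side is an imine each time, with C5 double-bonded to N4 and two methyl groups on C5.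

The right-hand side is one molecule, a five-membered ring running O1, N6, C9, N4, C5 and back to O1. Two bonds are new there: C9-N4 forms and O1-C5 forms, the same in both members. C9-N6 is triple on the left-hand side and double on the right-hand side. N4-C5 drops to a single bond. The formal charges on N6 and O1 are gone.

The one changed group sits on N4: a trifluoromethyl group in the trifluoromethyl member, a cyanomethyl group in the cyanomethyl member. On the left-hand side N4 is the imine nitrogen; on the right-hand side it is the ring nitrogen between C9 and C5. At both ends the group stands directly on an atom whose bonds change. In the cyanomethyl member, a methylene carbon is the atom bonded to N4, and the cyano group stands on that methylene, one atom off N4.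

Neither the level nor the medium changes: each number is a reaction energy at B3LYP-D3(BJ)/def2-SVP in the gas phase; for both members the reaction energy is taken between the separate, relaxed molecules of the two sides, right-hand side less left-hand side; lower means more negative or less positive, and a lower member is named only where the two differ by more than 1.0 kcal/mol; neither kind of energy has structures of its own: structures and harmonic frequencies are those of B3LYP-D3(BJ)/def2-SVP; free energy is meant at 298.15 K, with each molecule as an ideal gas at 1 atm; a product that is one molecule has less free motion than the two reactants had, and only the free energy counts that loss of entropy.

In electronic energy, -41.6 kcal/mol is computed as the reaction energy of the trifluoromethyl member, -45.4 kcal/mol as that of the cyanomethyl member; the difference comes to 3.8 kcal/mol, and the lower value belongs to the cyanomethyl member.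

For the reaction energy in free energy the calculation returns -22.2 kcal/mol for the trifluoromethyl member and -25.2 kcal/mol for the cyanomethyl member; the difference comes to 3.0 kcal/mol, and the lower value belongs to the cyanomethyl member.

On paper, the cyanomethyl member's reaction forwards and the trifluoromethyl member's backwards add up to an exchange, whose energy is the cyanomethyl member's reaction energy less the trifluoromethyl member's.

From electronic energy to free energy, +19.4 kcal/mol is the shift of the trifluoromethyl member's reaction energy and +20.2 kcal/mol that of the cyanomethyl member's; that takes the difference from -3.8 kcal/mol to -3.0 kcal/mol: a change of 0.8 kcal/mol.

For 81 counted pairs from 67 reactions of the class, 0.8 kcal/mol is the median size of a difference's change, 17.3 kcal/mol that of a reaction energy's shift; in eight pairs out of ten the change is 1.7 kcal/mol or less; ranking is possible in electronic energy for 67 pairs: in free energy the ranking comes out the same in 58, opposite in none, too close to call in 9; the pairs counted for the class include this pair.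

Given a further pair from this class, estimate the difference in free energy by the one in electronic energy; eight times out of ten the two lie within 1.7 kcal/mol; the ranking is kept in 58 of 67 ranked pairs; one reaction energy alone shifts by 17.3 kcal/mol in the median, at least double the 0.8 kcal/mol of a difference; agreement between the two settings is counted; the accuracy of the harmonic treatment is a separate matter.

This pair's own difference changes by 0.8 kcal/mol between the two settings, within the rule's 1.7 kcal/mol; the cyanomethyl member stays the lower member, in electronic energy and in free energy.

How often such an estimate holds was counted on some computed cases of the class; for further cases it may hold less often.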